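`COc1ccc([C@:1]2(C)[CH:7]=[CH:6][CH2:5][S:4]2(=O)=O)cc1`

C1-S4 and C5-S4 are the two bonds that have to break in `COc1ccc([C@:1]2(C)[CH:7]=[CH:6][CH2:5][S:4]2(=O)=O)cc1>>COc1ccc(/[C:1](C)=[CH:7]\[CH:6]=[CH2:5])cc1.O=[S:4]=O`. The step drawn here, read from left to right, is a cheletropic loss of sulfur dioxide from a 3-sulfolene to a diene. The left side holds one molecule, a five-membered ring made of C1, C7, C6, C5 and S4. S4 is the ring's sulfur and carries two oxygens, each drawn with a double bond to it. C1 is drawn as a stereocentre, with a methyl group and a para-methoxyphenyl group on it. C5 is the ring's methylene carbon, and C7 and C6 share the ring's one carbon-carbon double bond. The right side holds two molecules. One is the open-chain diene, whose four chain carbons run C1, C7, C6, C5, with C5 as a methylene end. The other is sulfur dioxide, made of S4 and its two oxygens, and S4 has no carbon neighbour left. No pair of atoms that stands unbonded on the left is bonded on the right. The change among the carbons lies in the drawn bond types: C1-C7 rises to a double bond, C6-C5 rises to a double bond, and C7-C6 drops to a single bond. On the right, C1 is an end of a double bond and no stereocentre. Across C1-C7, the para-methoxyphenyl group is drawn cis to C6 and the methyl group trans to it. The geometries, the harmonic frequencies and the energies all come from one level, B3LYP-D3(BJ)/def2-SVP in the gas phase; the two reaction energies told here are taken between the separate, relaxed molecules of the two sides, as the product side's energy less the reactant side's; in this class one molecule becomes two. A correction of -3.6 kcal/mol leads from this step's reaction energy of 7.2 kcal/mol in electronic energy to 3.6 kcal/mol with zero-point energy. Zero-point energy is what vibrations hold even at absolute zero; one molecule ends as two, so some vibrations have turned into free motion, and the product side holds less zero-point energy. Taking every class together, over 8,144 computed steps in which one molecule becomes two, none larger than 24 non-hydrogen atoms, -3.8 kcal/mol is the median correction, and from -5.0 kcal/mol to -2.4 kcal/mol lie four in five; for any such step of a class not counted here: take 3.8 kcal/mol off its electronic reaction energy; margin 1.4 kcal/mol. The 493 steps counted for this class have their median correction at -3.5 kcal/mol, and four in five of the corrections lie between -3.8 kcal/mol and -3.2 kcal/mol; this step lies inside that range. The reaction energy with zero-point energy of a further step of this class is estimated by its electronic reaction energy less 3.5 kcal/mol, the margin being 0.3 kcal/mol (how far that range reaches from its median); both margins are on the correction between the two kinds of energy, neither on the level's own error. This step by the coarser rule: 3.4 kcal/mol, against 3.6 kcal/mol from the calculation, a gap of 0.2 kcal/mol, inside that rule's margin of 1.4 kcal/mol. By the class's median, 7.2 kcal/mol less 3.5 kcal/mol, the estimate for this step is 3.7 kcal/mol: a gap of 0.1 kcal/mol to the computed 3.6 kcal/mol, inside the class's margin of 0.3 kcal/mol; the nearer estimate is the class's. With the geometries unchanged, a better level, ωB97M-V/def2-TZVP, gives this step an electronic reaction energy of +14.5 kcal/mol.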